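In `N#CC[C@:6]1([F:1])[N:8]=[N:5]1>>N#CC[C:6][F:1].[N:8]#[N:5]` the bonds I look at are C6-N8 and C6-N5: both have to break, and the drawing marks no new bond between atoms that were apart. N8-N5 stays in place and goes from a double bond in the ring to a triple bond in the departing nitrogen molecule. The step drawn here, read from left to right, is a loss of dinitrogen from a diazirine to a carbene.

The reactant is a three-membered ring. Its carbon, C6, carries F1 and a cyanomethyl chain, with the cyano group one carbon away from the ring. Once the step is over, C6 is bonded to F1 and the methylene carbon alone. Those are the structures; here is what I want to know before I trust a compound like this on the shelf. Do the two carbon-nitrogen bonds go evenly, or does one stretch out ahead of the other? Where does the saddle point lie between the ring and the two fragments? What does it cost to get there, and where does the step end?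

Start with the ring itself, which has C6-N8 measuring 1.43 Å at the reactant end of the path and C6-N5 measuring 1.43 Å. At the saddle point the optimised structure has lengths of 1.70 Å for C6-N8 and 1.99 Å for C6-N5 at the transition state.

Length is one gauge of progress and bond order is the other. The charges are IAO charges and the bond orders are of Wiberg's kind, in the IAO basis, at B3LYP-D3(BJ)/def2-SVP. C6-N8 has made 30% of its change in bond order at the transition state, while C6-N5 has made 44% of its change in bond order. The link between the two nitrogens stands at a bond order of 2.34 for N8-N5. The two breaking bonds have made 37% of their change in bond order on average, and this is an early transition state. Over the whole route, the path runs in one stage.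

Does the ring carbon keep its charge as the nitrogens pull away? For C6 the figures run from a charge of 0.44 e on C6 at the reactant end of the path to a charge of 0.24 e on C6 at the transition state.

Now the cost. Unless something else is named, an energy here is an electronic energy at ωB97M-V/def2-TZVP on geometries from B3LYP-D3(BJ)/def2-SVP in the gas phase and a barrier is counted from the minimum at the reactant end of the path. For this step the calculation gives a barrier that comes to 36.7 kcal/mol above the minimum at the reactant end of the path, in electronic energy at ωB97M-V/def2-TZVP//B3LYP-D3(BJ)/def2-SVP in the gas phase.

Does a solvent continuum around the molecule change that climb? At B3LYP-D3(BJ)/def2-SVP, in electronic energy, a conductor-like polarizable continuum model of acetonitrile in place of the gas phase moves the barrier, counted from the reactant at its lowest located minimum, by 0.7 kcal/mol: the two values count as about the same. With the other continuum model, at B3LYP-D3(BJ)/def2-SVP, in electronic energy, the SMD (solvation model based on density) continuum model of acetonitrile in place of the gas phase raises the barrier, counted from the reactant at its lowest located minimum, by 1.7 kcal/mol.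

That leaves the end of the step, where the two fragments stand apart. The balance between start and finish is a reaction energy that comes to 5.4 kcal/mol between the minima at the two ends of the path, in electronic energy at ωB97M-V/def2-TZVP//B3LYP-D3(BJ)/def2-SVP in the gas phase.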